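Let us put the whole step on the board: `C=C[N:8]=[N+:3]=[N-:2].O=C1OC[CH:1]=[CH:4]1>>C=C[N:8]1[N:3]=[N:2][C@@H:1]2COC(=O)[C@H:4]12`. Take the left-hand partner, `C=C[N:8]=[N+:3]=[N-:2]`. It is a chain of three nitrogens, N8, N3 and N2. N8 carries a vinyl group, and its other neighbour is N3. N3 sits in the middle with a formal positive charge, and N2 stands at the open terminus with a formal negative charge and no substituent. The right-hand partner, `O=C1[CH:4]=[CH:1]CO1`, is a lactone with a five-membered ring. Its one carbon-carbon double bond joins C1 and C4, and each of these two carbons carries one hydrogen. C4 is bonded to the carbonyl carbon of the ester group. C1 is bonded to the ring methylene, and that methylene carries the ring oxygen. The two alkene carbons thus differ in their neighbours: the carbonyl carbon on one, the methylene on the other.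

Now we read across the arrow. Two bonds form, N8-C4 and N2-C1. As drawn, N8-N3 drops to a single bond, and C4-C1 drops to a single bond. The vinyl group stays on N8, and the carbonyl carbon stays on C4. The drawn product, `C=CN1N=N[C@@H]2COC(=O)[C@@H]21`, holds two five-membered rings fused to each other: the lactone and a new ring of three nitrogens and two carbons. The step drawn here, read from left to right, is a 1,3-dipolar cycloaddition of an azide to an alkene.

The drawing alone leaves open how high the path climbs and where on it the transition state lies. For the numbers we now need, what follows is electronic energy at B3LYP-D3(BJ)/def2-SVP in the gas phase, with each barrier counted from the complex of the two partners, wherever nothing else is named. For the bonds, by bond order is meant the Wiberg bond order in the IAO basis, by charge the IAO charge.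

We walk the path from its reactant end. With N8 and C4, N2 and C1 in view, the point at 23% of the stretch of the path in which the bonds change has an electronic energy at B3LYP-D3(BJ)/def2-SVP in the gas phase of 15.0 kcal/mol above the complex of the two partners, with 2.32 Å for N8-C4 (bond order 0.13), 2.35 Å for N2-C1 (0.16).

Where does the transition state lie? 47% of the stretch of the path in which the bonds change lies before the transition state. And by bond order, how far along is it? The two forming bonds have made 38% of their change in bond order at the transition state, on average: by that measure (under 40% early, over 60% late) it is early; where it lies on the way, in per cent of the stretch, is another measure.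

How high does the climb go? The calculation finds a barrier of 19.4 kcal/mol at B3LYP-D3(BJ)/def2-SVP in the gas phase, in electronic energy, above the complex of the two partners. Beside it stands a barrier of 24.2 kcal/mol at ωB97M-V/def2-TZVP//B3LYP-D3(BJ)/def2-SVP in the gas phase, in electronic energy, above the complex of the two partners. The path has a single stage.

Now N8-C4 and N2-C1 again: the point at 75% of the stretch of the path in which the bonds change has an electronic energy at B3LYP-D3(BJ)/def2-SVP in the gas phase of 8.4 kcal/mol above the complex of the two partners, with 1.84 Å for N8-C4 (bond order 0.67), 1.75 Å for N2-C1 (0.77).

At 75% of that stretch the path is not yet at its end: the energy there lies 25.8 kcal/mol above the minimum at the product end of the path. The step as drawn carries a -17.4 kcal/mol reaction energy at B3LYP-D3(BJ)/def2-SVP in the gas phase, in electronic energy, between the minima at the two ends of the path.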